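`C/[CH:3]=[CH:7]/[CH:2]=[CH2:9].Clc1ccccc1[CH:5]=[O:6]`

One group is swapped and nothing else: the substituent on the carbonyl carbon C5 is 2-chlorophenyl in one member and dimethoxymethyl in the other. The diene stays `C=C/C=C/C`, and it meets `O=Cc1ccccc1Cl` in the 2-chlorophenyl member and `COC(C=O)OC` in the dimethoxymethyl member. Drawn with atom labels, the two reactions are `C/[CH:3]=[CH:7]/[CH:2]=[CH2:9].Clc1ccccc1[CH:5]=[O:6]>>C[C@@H:3]1[CH:7]=[CH:2][CH2:9][O:6][C@@H:5]1c1ccccc1Cl` and `C/[CH:3]=[CH:7]/[CH:2]=[CH2:9].COC(OC)[CH:5]=[O:6]>>COC(OC)[C@@H:5]1[C@H:3](C)[CH:7]=[CH:2][CH2:9][O:6]1`.

In both, C3, the diene carbon that carries the methyl group, joins C5, and the methylene end C9 joins the carbonyl oxygen O6. Two bonds form, C3-C5 and C9-O6, and the ring that closes has six members, with a double bond between C7 and C2. C5-O6 drops to a single bond, as do C3-C7 and C2-C9. The swapped group sits directly on C5, an atom that gains a new bond, and O6, the other atom of the carbonyl, gains one too.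

What does the swap do to the barrier? How long are the two new bonds at each transition state, and how evenly are they made? Where does each reaction end?

Energies are given in electronic energy at ωB97M-V/def2-TZVP//B3LYP-D3(BJ)/def2-SVP in the gas phase and a barrier is counted from the separated molecules, unless something else is named. In the calculation, from the 2-chlorophenyl member to the dimethoxymethyl member the barrier in electronic energy above the separated molecules at ωB97M-V/def2-TZVP//B3LYP-D3(BJ)/def2-SVP in the gas phase goes down by 2.0 kcal/mol, from 25.2 kcal/mol to 23.2 kcal/mol.

Now the transition states, one member beside the other. The group stands on C5. The bond to look at now is C3-C5, the one that reaches that carbon. How long is it in each member? In the optimised structures, C3-C5 at the transition state of the 2-chlorophenyl member, 2.17 Å, is longer than that bond at the transition state of the dimethoxymethyl member, 2.07 Å. The partner bond, C9-O6, runs from the methylene end of the diene to the carbonyl oxygen. What length does it have? The same structures have it that C9-O6 at the transition state of the 2-chlorophenyl member, 1.90 Å, is shorter than that bond at the transition state of the dimethoxymethyl member, 2.00 Å.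

For talk of bond progress and charges, by bond order is meant the Wiberg bond order in the IAO basis, by charge the IAO charge, at B3LYP-D3(BJ)/def2-SVP. Which of the two new bonds has come further in the 2-chlorophenyl member? At the transition state of the 2-chlorophenyl member, C9-O6 and C3-C5 are about equally far along. And where on the path does the saddle point lie? The transition state is central in both members. What charge sits on the four reacting atoms C3, C9, C5 and O6? The two members are about the same in the charge on C3, the charge on C9, the charge on C5 and the charge on O6, all at the transition state.

Then the end of the step. With the ring closed, the reaction energy in electronic energy between the separate, relaxed molecules of the two sides at ωB97M-V/def2-TZVP//B3LYP-D3(BJ)/def2-SVP in the gas phase for the dimethoxymethyl member, -29.2 kcal/mol, is lower than that for the 2-chlorophenyl member, -25.3 kcal/mol. A second pair of barriers stands beside these: the barrier in electronic energy above the separated molecules at B3LYP-D3(BJ)/def2-SVP in the gas phase for the 2-chlorophenyl member, 19.3 kcal/mol, is higher than that for the dimethoxymethyl member, 17.6 kcal/mol.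

Does the barrier here go along with the C3-C5 distance at the transition state?

In this pair the lower barrier in electronic energy above the separated molecules at ωB97M-V/def2-TZVP//B3LYP-D3(BJ)/def2-SVP in the gas phase goes with the shorter C3-C5 distance at the transition state.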